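When `[O-][N+]#CBr` meets `C=C(F)C=O`, which end of the first molecule lands on which carbon of the second, and how high is the barrier each way?

Good question; let us begin with the drawings and leave the numbers for later. In `Br[C:9]#[N+:8][O-:2]` there is a chain of three atoms. C9 carries the bromine and is triple-bonded to N8, and N8 is bonded to O2, which bears the formal negative charge. In `O=C[C:7](F)=[CH2:4]` the double bond joins C4, a bare methylene end, to C7. That carbon carries both the fluorine and the formyl group. Take a moment to note where everything sits: the two ends of the chain are C9 and O2, and the two carbons waiting for them are C4 and C7.

There are two ways to pair those ends, and that is the whole fork. On the substituted carbon at oxygen path, C9-C4 forms and O2-C7 forms: `Br[C:9]#[N+:8][O-:2].O=C[C:7](F)=[CH2:4]>>O=C[C@:7]1(F)[O:2][N:8]=[C:9](Br)[CH2:4]1`. The product is `O=C[C@@:7]1(F)[CH2:4][C:9](Br)=[N:8][O:2]1`, a ring of five atoms in which C7 is bonded to O2. On the substituted carbon at carbon path, C9-C7 forms and O2-C4 forms: `Br[C:9]#[N+:8][O-:2].O=C[C:7](F)=[CH2:4]>>O=C[C@:7]1(F)[C:9](Br)=[N:8][O:2][CH2:4]1`. Its product is `O=C[C@@:7]1(F)[CH2:4][O:2][N:8]=[C:9]1Br`, also a ring of five atoms, this time with C7 bonded to C9. At the transition state of each path the reacting atoms form a ring of five atoms, and in both the formyl group is s-cis to the reacting double bond.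

Before any number, consider a blind forecast made from the structures alone. The forecaster reasoned that the formyl group would make C4 the carbon where a nucleophile would add, and that this alone would send O2 to C4 and C9 to C7. It thought that the fluorine would polarise the double bond and make C7 the carbon more willing to bind oxygen. It judged that a new carbon-carbon bond at C7 would be deterred because that carbon would become quaternary and carry a halogen. The forecaster reasoned that pairing the bromine-bearing C9 with C7 would force two substituted atoms together. The forecaster expected that the path forming C9-C4 and O2-C7 would have the lower barrier, and it guessed a size for the gap between the two paths.

Now the ground rules for the energies: barriers are counted from the separated molecules; unless something else is named they are given in electronic energy, in the gas phase, at ωB97M-V/def2-TZVP//B3LYP-D3(BJ)/def2-SVP. The blind forecast that the substituted carbon at oxygen path would have the lower barrier holds: the barrier in electronic energy above the separated molecules at ωB97M-V/def2-TZVP//B3LYP-D3(BJ)/def2-SVP in the gas phase on the substituted carbon at carbon path, 12.2 kcal/mol, is higher than that on the substituted carbon at oxygen path, 8.2 kcal/mol. On the size of the gap, the blind forecast of 2.0 kcal/mol for the gap by which the substituted carbon at oxygen path would lie below the other, both barriers taken in electronic energy above the separated molecules at ωB97M-V/def2-TZVP//B3LYP-D3(BJ)/def2-SVP in the gas phase, came out 2.0 kcal/mol too small, which counts as a hit.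

Side by side, the barrier in electronic energy above the separated molecules at ωB97M-V/def2-TZVP//B3LYP-D3(BJ)/def2-SVP in the gas phase of the substituted carbon at oxygen path lies 4.0 kcal/mol below that of the substituted carbon at carbon path, and the substituted carbon at oxygen path is favoured over the substituted carbon at carbon path, of the paths computed.

Next, let us look inside the two transition states and ask how far each new bond has come. We need a scale for that: the bond orders are of Wiberg's kind, in the IAO basis, at B3LYP-D3(BJ)/def2-SVP. Take the substituted carbon at oxygen path to begin with. There C9-C4 has made 28% of its change in bond order at the transition state of the substituted carbon at oxygen path, and O2-C7 has made 13% of its change in bond order. Now turn to the substituted carbon at carbon path, where C9-C7 has made 26% of its change in bond order at the transition state of the substituted carbon at carbon path, and O2-C4 has made 29% of its change in bond order. Put in a single sentence, O2-C4 and C9-C7 are about equally far along at the transition state of the substituted carbon at carbon path.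

Setting the two transition states next to each other, the mean share of their change in bond order that the two forming bonds have made at the transition state of the substituted carbon at carbon path, 27%, is larger than that at the transition state of the substituted carbon at oxygen path, 21%. The same pair can also be compared by synchronicity: the synchronicity at the transition state of the substituted carbon at carbon path, 0.94, is larger than that at the transition state of the substituted carbon at oxygen path, 0.65. As for where the saddle points stand on the way from start to product, the transition state is early in both paths.

The two rings at the end of the paths can be compared as well: the reaction energy in electronic energy between the separate, relaxed molecules of the two sides at ωB97M-V/def2-TZVP//B3LYP-D3(BJ)/def2-SVP in the gas phase on the substituted carbon at carbon path, -52.0 kcal/mol, is higher than that on the substituted carbon at oxygen path, -62.1 kcal/mol.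

One last look, at the energies from the level used for the geometries: the barrier in electronic energy above the separated molecules at B3LYP-D3(BJ)/def2-SVP in the gas phase on the substituted carbon at oxygen path, 2.7 kcal/mol, is lower than that on the substituted carbon at carbon path, 7.9 kcal/mol.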